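`C=C/[CH:8]=[N+:3](\C)[CH2-:9].CCOC[C:5]#[CH:1]`

Student: If I swap the group on the alkyne in this ring-forming reaction, what changes from one member to the next?

Tutor: Let us start at the one position that varies. The alkyne carries a methylene carbon on C5, and that methylene bears an ethoxy, oxazol-2-yl, methoxycarbonyloxy or 3-furyl group. Here is the ethoxy member as drawn: `C=C/[CH:8]=[N+:3](\C)[CH2-:9].CCOC[C:5]#[CH:1]>>C=C[C@H:8]1[N:3](C)[CH2:9][C:5](COCC)=[CH:1]1`.

All four members share the other reactant, `C=C/[CH:8]=[N+:3](\C)[CH2-:9]`, drawn with a plus sign on N3 and a minus sign on C9. Two bonds form in every member, C8-C1 and C9-C5, and the reacting atoms C8, N3, C9, C5 and C1 make up a ring of five atoms. C8-N3 drops to a single bond, and the product shows a double bond between C1 and C5.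

Now put the four alkynes side by side: `[CH:1]#[C:5]COCC`, `[CH:1]#[C:5]Cc1ncco1`, `[CH:1]#[C:5]COC(=O)OC` and `[CH:1]#[C:5]Cc1ccoc1`. One methylene stands between the varied group and C5, and C1 carries only its hydrogen. The members fall into two groups as drawn. The ethoxy and methoxycarbonyloxy groups reach that methylene through an oxygen atom, and the oxazol-2-yl and 3-furyl groups reach it through a ring carbon. In the oxazol-2-yl group, that ring carbon stands between oxygen and nitrogen.

So, how high is the barrier for each member, and what else changes from member to member? For everything that comes next, energies are given in electronic energy at ωB97M-V/def2-TZVP//B3LYP-D3(BJ)/def2-SVP in the gas phase and a barrier is counted from the separated molecules, unless something else is named.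

Take one pair with a member from each drawn group: the barrier in electronic energy above the separated molecules at ωB97M-V/def2-TZVP//B3LYP-D3(BJ)/def2-SVP in the gas phase for the ethoxy member, -1.5 kcal/mol, and that for the oxazol-2-yl member, -2.0 kcal/mol, are about the same. The remaining pair again mixes the two groups: the barrier in electronic energy above the separated molecules at ωB97M-V/def2-TZVP//B3LYP-D3(BJ)/def2-SVP in the gas phase for the methoxycarbonyloxy member, -3.0 kcal/mol, is lower than that for the 3-furyl member, -0.9 kcal/mol. Over the four members, the calculation finds a range of 2.1 kcal/mol between the lowest and the highest value of the barrier in electronic energy above the separated molecules at ωB97M-V/def2-TZVP//B3LYP-D3(BJ)/def2-SVP in the gas phase in the series.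

What about the energy of the whole reaction? In rising order of the reaction energy in electronic energy between the separate, relaxed molecules of the two sides at ωB97M-V/def2-TZVP//B3LYP-D3(BJ)/def2-SVP in the gas phase: the methoxycarbonyloxy member, -86.1 kcal/mol; the 3-furyl member, -84.6 kcal/mol, and the oxazol-2-yl member, -84.6 kcal/mol, and the ethoxy member, -84.1 kcal/mol, about the same.

Next comes the transition state itself, and how far its bonds have come. For the terms used here, by bond order is meant the Wiberg bond order in the IAO basis, by charge the IAO charge, at B3LYP-D3(BJ)/def2-SVP. Across the series, the transition state is early in all four members.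

Now one distance at a time, beginning with the new bond at the carbon that carries the varied arm: in rising order of the length of C9-C5 at the transition state: the 3-furyl member, 2.38 Å, and the oxazol-2-yl member, 2.39 Å, about the same; the ethoxy member, 2.43 Å, and the methoxycarbonyloxy member, 2.45 Å, about the same. How does that distance compare with the other new bond inside each member? In the 3-furyl member, C9-C5 at the transition state of the 3-furyl member, 2.38 Å, is shorter than C8-C1, 2.47 Å. For the oxazol-2-yl member, C8-C1 at the transition state of the oxazol-2-yl member, 2.45 Å, is longer than C9-C5, 2.39 Å. Turning to the ethoxy member, C8-C1 at the transition state of the ethoxy member, 2.45 Å, and C9-C5, 2.43 Å, are about the same. In the methoxycarbonyloxy member, C8-C1 at the transition state of the methoxycarbonyloxy member, 2.44 Å, and C9-C5, 2.45 Å, are about the same, and C9-C5 and C8-C1 are about equally far along at the transition state of the methoxycarbonyloxy member.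

One more question remains: what charges do the two alkyne carbons carry at the saddle point? The methoxycarbonyloxy member has a charge of -0.24 e on C1 at the transition state of the methoxycarbonyloxy member and a charge of -0.08 e on C5. The 3-furyl member has a charge of -0.27 e on C1 at the transition state of the 3-furyl member and a charge of -0.07 e on C5.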